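Student: When someone quotes "the barrier" of this rearrangement, which number do they mean?

Tutor: Begin with the bonds. In `COC[c:13]1[c:6]([O:5][CH2:1][CH:8]=[CH2:12])[cH:9][cH:2][cH:4][cH:11]1` the new bond C9-C12 forms between the ring carbon next to the oxygen-bearing C6 and the end of the allyl group, and O5-C1 breaks. In the same step C6-O5 rises to a double bond, C1-C8 rises to a double bond, and C8-C12 drops to a single bond. The atoms C9, C6, O5, C1, C8 and C12 make up the six-membered ring of the transition state, which has the chair shape, and the product is `COC[C:13]1=[CH:11][CH:4]=[CH:2][C@@H:9]([CH2:12][CH:8]=[CH2:1])[C:6]1=[O:5]`. How high does this one saddle point lie, and how does the answer depend on what is counted? A convention comes before any energy: unless something else is named, an energy here is an electronic energy at ωB97M-V/def2-TZVP on geometries from B3LYP-D3(BJ)/def2-SVP in the gas phase, and a barrier is counted from the reactant at its lowest located minimum. With that fixed, the calculation finds a 39.8 kcal/mol barrier in electronic energy above the reactant at its lowest located minimum at ωB97M-V/def2-TZVP//B3LYP-D3(BJ)/def2-SVP in the gas phase.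

Now the kind of energy. With the vibrational ground level included, the same saddle point has a 38.5 kcal/mol barrier in electronic energy with zero-point energy above the reactant at its lowest located minimum at ωB97M-V/def2-TZVP//B3LYP-D3(BJ)/def2-SVP in the gas phase. The thermal terms then lead to a 38.1 kcal/mol barrier in enthalpy above the reactant at its lowest located minimum at ωB97M-V/def2-TZVP//B3LYP-D3(BJ)/def2-SVP in the gas phase. The free energy of activation is the difference in free energy between the transition state and the reactant, and it is the quantity that enters a rate expression. For this step it comes out as a 39.7 kcal/mol barrier in free energy (harmonic, 1 atm) above the reactant at its lowest located minimum at ωB97M-V/def2-TZVP//B3LYP-D3(BJ)/def2-SVP in the gas phase. What does another treatment of the low modes do? It yields a 39.3 kcal/mol barrier in free energy (low modes after Grimme, 1 atm) above the reactant at its lowest located minimum at ωB97M-V/def2-TZVP//B3LYP-D3(BJ)/def2-SVP in the gas phase. At the other standard state the computed value is a 39.3 kcal/mol barrier in free energy (low modes after Grimme, 1 M) above the reactant at its lowest located minimum at ωB97M-V/def2-TZVP//B3LYP-D3(BJ)/def2-SVP in the gas phase.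

Next, the level of theory, on unchanged geometries: keeping the structures of the saddle point and of the minima on both sides as B3LYP-D3(BJ)/def2-SVP gave them, the barrier in electronic energy above the reactant at its lowest located minimum in the gas phase is 33.4 kcal/mol at B3LYP-D3(BJ)/def2-SVP, 31.6 kcal/mol at B3LYP-D3(BJ)/def2-TZVP, 36.7 kcal/mol at PBE0-D3(BJ)/def2-SVP, 39.5 kcal/mol at ωB97X-D/def2-TZVP and 39.8 kcal/mol at ωB97M-V/def2-TZVP. Against the level of the geometry itself, in electronic energy in the gas phase, the change from B3LYP-D3(BJ)/def2-SVP to B3LYP-D3(BJ)/def2-TZVP//B3LYP-D3(BJ)/def2-SVP lowers the barrier, counted from the reactant at its lowest located minimum, by 1.8 kcal/mol. With another functional, in electronic energy in the gas phase, the change from B3LYP-D3(BJ)/def2-SVP to PBE0-D3(BJ)/def2-SVP//B3LYP-D3(BJ)/def2-SVP raises the barrier, counted from the reactant at its lowest located minimum, by 3.3 kcal/mol. For a third, in electronic energy in the gas phase, the change from B3LYP-D3(BJ)/def2-SVP to ωB97X-D/def2-TZVP//B3LYP-D3(BJ)/def2-SVP raises the barrier, counted from the reactant at its lowest located minimum, by 6.1 kcal/mol.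

What remains is the medium. For one model of acetonitrile, going from the gas phase to a conductor-like polarizable continuum model of acetonitrile at B3LYP-D3(BJ)/def2-SVP, in electronic energy, lowers the barrier, counted from the reactant at its lowest located minimum, by 1.8 kcal/mol. For the other model, going from the gas phase to the SMD (solvation model based on density) continuum model of acetonitrile at B3LYP-D3(BJ)/def2-SVP, in electronic energy, moves the barrier, counted from the reactant at its lowest located minimum, by 0.9 kcal/mol, which counts as about the same. For toluene, going from the gas phase to a conductor-like polarizable continuum model of toluene at B3LYP-D3(BJ)/def2-SVP, in electronic energy, moves the barrier, counted from the reactant at its lowest located minimum, by 1.0 kcal/mol, which counts as about the same, and going from the gas phase to the SMD (solvation model based on density) continuum model of toluene at B3LYP-D3(BJ)/def2-SVP, in electronic energy, moves the barrier, counted from the reactant at its lowest located minimum, by 0.3 kcal/mol, which counts as about the same.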